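`CC(C)(C)O[CH2:8]/[CH:6]=[CH:3]\[CH:7]=[CH:5]/[CH:4]=[CH2:10]`

A tert-butoxy group sits through its oxygen on C8 of the reactant, and C8 is a methylene carbon that carries H8 and a second hydrogen. The reaction as drawn is `CC(C)(C)O[CH2:8]/[CH:6]=[CH:3]\[CH:7]=[CH:5]/[CH:4]=[CH2:10]>>CC(C)(C)O\[CH:8]=[CH:6]/[CH:3]=[CH:7]\[CH:5]=[CH:4]/[CH3:10]`. The step drawn here, read from left to right, is a [1,7]-sigmatropic hydrogen shift.

The reactant is an open chain of seven carbons. Read from the oxygen, the chain runs C8, C6, C3, C7, C5, C4, C10. C8 is the one saturated carbon of the seven. Beside it stand three carbon-carbon double bonds, C6-C3, C7-C5 and C4-C10, each separated from the next by one single bond. C6-C3 and C7-C5 are drawn cis. C10 is the open end of the chain, a methylene end with two hydrogens. Each carbon between C8 and C10 bears one hydrogen and nothing else, and the oxygen group on C8 is the one substituent on the chain.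

H8-C8 breaks and H8-C10 forms, so H8 passes from one end of the chain to the other. The six carbon-carbon bonds of the chain all change in the same step. C8-C6 rises to a double bond, C3-C7 rises to a double bond, and C5-C4 rises to a double bond. C6-C3 drops to a single bond, C7-C5 drops to a single bond, and C4-C10 drops to a single bond.

The product carries a methyl group at C10, made up of H8 and the two hydrogens already there, and its oxygen now stands on a double-bond carbon, C8, which keeps one hydrogen. Its three double bonds are drawn cis.

B3LYP-D3(BJ)/def2-SVP, gas phase, for energies, geometries and harmonic frequencies alike; in this class one molecule passes through the saddle point, and both barriers count from the reactant at its lowest located minimum. Vibrations keep half a quantum each even at absolute zero: the zero-point energy; its change on the way to the saddle point goes into the barrier. This reaction's barrier: 18.1 kcal/mol in electronic energy, 15.7 kcal/mol with zero-point energy; the correction is -2.4 kcal/mol. Four in five of 333 counted reactions of the class show a correction from -3.0 kcal/mol to -2.2 kcal/mol, median -2.6 kcal/mol. Taking 2.6 kcal/mol off the electronic barrier of each of these reactions gave the one with zero-point energy to within 0.4 kcal/mol in at least four cases in five: the margin to keep. For this reaction the median correction gives 15.5 kcal/mol, the computed barrier 15.7 kcal/mol: a gap of 0.2 kcal/mol, inside the margin.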